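Read from the structures, `C=C[C:1]#[N+:3][O-:9].C/[N:6]=[CH:8]/CC(F)(F)F>>C=C[C:1]1=[N:3][O:9][C@@H:8](CC(F)(F)F)[N:6]1C` places a vinyl group on C1 of the nitrile oxide and a methyl group on N6 of the imine, while C8, the other end of the imine double bond, bears one hydrogen and a methylene group that carries a trifluoromethyl group. The step drawn here, read from left to right, is a 1,3-dipolar cycloaddition of a nitrile oxide to an imine.

The nitrile oxide supplies a chain of three reacting atoms, C1, N3 and O9. C1 is triple-bonded to N3, which carries a formal positive charge, and O9, singly bonded to N3, carries a formal negative charge. The vinyl group is attached directly to C1, and its carbon-carbon double bond appears unchanged in the product. The imine supplies two reacting atoms, N6 and C8, joined by a double bond. The trifluoromethyl group stands one carbon away from C8, so it is attached to no reacting atom. Two bonds form: C1-N6 joins the carbon end of the nitrile oxide to the imine nitrogen, and O9-C8 joins its oxygen end to the imine carbon. N6-C8 drops to a single bond, and the triple bond C1-N3 becomes a double bond. N3-O9 is drawn as a single bond on both sides of the reaction, and the formal charges on N3 and O9 are absent from the drawn product. New in the product is a five-membered ring of C1, N3, O9, C8 and N6, in which C8 is a stereocentre, drawn in one configuration.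

The geometries come from B3LYP-D3(BJ)/def2-SVP; the barriers, electronic energies in the gas phase, count from the separated molecules. From B3LYP-D3(BJ)/def2-SVP to ωB97M-V/def2-TZVP this step's barrier goes from 4.6 kcal/mol to 8.8 kcal/mol: by +4.2 kcal/mol. In its class, 66 steps computed alike, the same change comes to +4.3 kcal/mol in the median and to between +3.4 kcal/mol and +5.4 kcal/mol in eight of ten: this step lies inside that span. A next step of this class computed alike: its barrier at B3LYP-D3(BJ)/def2-SVP plus the class's median, give or take 1.1 kcal/mol, is what to expect at ωB97M-V/def2-TZVP: it held in eight of ten or more of these steps. For this step too the sum came within the allowance: 8.9 kcal/mol, 0.1 kcal/mol from its barrier at ωB97M-V/def2-TZVP; without the median added the miss is 4.2 kcal/mol; this step is itself among the 66 steps counted.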